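`C[N-:1][N+:5]#[C:6]C(F)(F)F.NC(=O)[CH:4]=[CH2:8]`

C6-C4 and N1-C8 are the two bonds to be made in `C[N-:1][N+:5]#[C:6]C(F)(F)F.NC(=O)[CH:4]=[CH2:8]>>C[N:1]1[N:5]=[C:6](C(F)(F)F)[C@H:4](C(N)=O)[CH2:8]1`. As drawn, from left to right, this step is a 1,3-dipolar cycloaddition of a nitrile imine to an alkene.

Which bonds are gone on the right-hand side? None is drawn as broken outright. C6-N5, a triple bond on the left, drops to a double bond, and C4-C8 drops to a single bond.

What are the two molecules on the left? One is the nitrile imine. Its chain runs from N1, which bears a methyl group and the negative formal charge, through N5, which bears the positive formal charge, to C6, which bears a trifluoromethyl group. The other is acrylamide: C4 carries one hydrogen and the amide group, and C8 is the methylene end of the double bond.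

What stands on the right? One molecule, whose five-membered ring holds N1, N5, C6, C4 and C8. The formal charges are gone. The carbon bearing the amide group is joined to the carbon bearing the trifluoromethyl group, and the methylene carbon to the methylated nitrogen. C4 is a stereocentre, drawn as one enantiomer.

Each reaction energy is taken between the separate, relaxed molecules of the two sides; the geometries come from B3LYP-D3(BJ)/def2-SVP and stay the same at both levels; electronic energies in the gas phase are used throughout. This step's reaction energy is -70.6 kcal/mol at M06-2X/def2-TZVP and -73.7 kcal/mol at ωB97M-V/def2-TZVP, a shift of -3.1 kcal/mol. Among the 323 steps counted for this class, the shift has a median of -3.4 kcal/mol, eight of ten from -4.1 kcal/mol to -2.9 kcal/mol; this step, one of those counted, lies inside that span. On a further step of the class, take 3.4 kcal/mol off its reaction energy at M06-2X/def2-TZVP to estimate the one at ωB97M-V/def2-TZVP; 0.7 kcal/mol is the margin, as far as that span reaches from the median; such a margin covers the move from one level to the other and says nothing of the error left at the second. On this step: -70.6 kcal/mol less 3.4 kcal/mol gives -74.0 kcal/mol, where ωB97M-V/def2-TZVP gives -73.7 kcal/mol, a gap of 0.3 kcal/mol, inside the margin.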